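`COC(OC)[C@:5]1(OC)[CH:8]=[CH:7][C:3]1=O`

Look first at what sits on the ring. C5 carries a methoxy group and a dimethoxymethyl group. C3 is a carbonyl carbon, and C7 and C8 each carry one hydrogen. These four carbons make up a four-membered ring, with a double bond drawn between C7 and C8 and a single bond between C3 and C5. As drawn, the reaction is `COC(OC)[C@:5]1(OC)[CH:8]=[CH:7][C:3]1=O>>COC(OC)/[C:5](OC)=[CH:8]\[CH:7]=[C:3]=O`. As drawn, from left to right, this step is an electrocyclic ring opening of a cyclobutenone to a vinylketene.

The drawing can be read bond by bond. C3-C5 breaks, C3-C7 rises to a double bond, C8-C5 rises to a double bond, and C7-C8 drops to a single bond. C5 keeps both of its groups, and C3 ends up bound to C7 and to the oxygen. C3-C5 is the one bond that breaks, so it is the bond to follow. Yet a drawing shows two ends and nothing of the path between them, and a sceptic should grant it no more than that.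

The forecaster reasoned that the opening would be a thermally allowed process. From these structures one would expect a single transition state between the two ends. The forecaster pictured the energy rising and falling smoothly along the path. The transition state should sit in the middle, with C3-C5 part way broken. The forecaster argued that a lone pair on the methoxy oxygen would stabilise positive character at C5 as C3-C5 stretched. The forecaster expected this group to lower the barrier a bit.

Which energies are meant from here on? Barriers are counted from the minimum at the reactant end of the path; unless something else is named they are given in electronic energy, in the gas phase, at B3LYP-D3(BJ)/def2-SVP. And what does a bond order stand for? Bond orders are Wiberg bond orders in the IAO basis.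

How far has C3-C5 stretched on the way up? At 27% of the stretch of the path in which the bonds change the electronic energy at B3LYP-D3(BJ)/def2-SVP in the gas phase is 10.3 kcal/mol above the minimum at the reactant end of the path, with C3-C5 at 1.76 Å (bond order 0.75). Where does the transition state lie? The transition state comes at 64% of the stretch of the path in which the bonds change. How high is that saddle point? The calculation gives a 21.8 kcal/mol barrier in electronic energy above the minimum at the reactant end of the path at B3LYP-D3(BJ)/def2-SVP in the gas phase. Beside it stands a 25.4 kcal/mol barrier in electronic energy above the minimum at the reactant end of the path at ωB97M-V/def2-TZVP//B3LYP-D3(BJ)/def2-SVP in the gas phase. On the height of the climb, the blind forecast of 29.0 kcal/mol for the barrier in electronic energy above the minimum at the reactant end of the path at B3LYP-D3(BJ)/def2-SVP in the gas phase came out 7.2 kcal/mol too high.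

At what point is C3-C5 midway through its change? C3-C5 reaches half of its change at 58% of the stretch of the path in which the bonds change. The blind forecast that the transition state would be central holds: judged by how far the bond changes have come, the transition state is central. And the shape of the path? The forecast that the path would run in one stage holds: the path runs in one stage.

What is left of C3-C5 past the saddle point? At 75% of the stretch of the path in which the bonds change the electronic energy at B3LYP-D3(BJ)/def2-SVP in the gas phase is 20.2 kcal/mol above the minimum at the reactant end of the path, with C3-C5 at 2.22 Å (bond order 0.25). At 75% of that stretch the path is not yet at its end: the energy there lies 29.0 kcal/mol above the minimum at the product end of the path. The step comes out with a -8.8 kcal/mol reaction energy in electronic energy between the minima at the two ends of the path at B3LYP-D3(BJ)/def2-SVP in the gas phase.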